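`C/[CH:1]=[CH:4]/[CH2:9][SiH2:7]c1cccc([N+](=O)[O-])c1`

The atoms at issue here form a short chain with a substituent at each end. C1 carries a methyl group and one hydrogen, and it is joined by a double bond, drawn trans, to C4, which carries one hydrogen. C4 is bonded to the methylene carbon C9, and C9 is bonded to Si7. Si7 in turn carries two hydrogens and a benzene ring. That ring bears a nitro group meta to the silicon, and neither the ring nor the nitro group has a bond that changes in this reaction.

Written out with its labels, the reaction is `C/[CH:1]=[CH:4]/[CH2:9][SiH2:7]c1cccc([N+](=O)[O-])c1>>C[C@H:1]([CH:4]=[CH2:9])[SiH2:7]c1cccc([N+](=O)[O-])c1`.

Reading across the arrow, the two sides hold the same atoms, so this is an isomerisation. The silyl group, meaning the silicon with its two hydrogens and its ring, starts on C9 and ends on C1, at the other end of the three-carbon allyl unit. Si7-C9 breaks and Si7-C1 forms, which makes one bond lost and one bond made at silicon. The double bond shifts along the chain: C4-C1 drops to a single bond and C9-C4 rises to a double bond. On the left the double bond has a carbon group at each end; on the right it is a terminal vinyl group, with C9 as a methylene end. C1 starts as an alkene carbon and ends as a saturated carbon with four different groups: hydrogen, methyl, vinyl and silyl. It is a stereocentre, and the product is drawn as one of its two mirror forms, while the reactant has no stereocentre. C4 is the middle atom of the unit, keeps its one hydrogen, and has no bond to silicon on either side.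

Energies are electronic, at B3LYP-D3(BJ)/def2-SVP; the barrier is counted from the minimum at the reactant end of the path; each number in a solvent rests on single points at the gas-phase geometries and is set against the gas phase; 0.5 kcal/mol or less counts as about the same.

For this migration of the silyl group from C9 to C1, the calculation finds a barrier of 48.3 kcal/mol in the gas phase.

The conductor-like model lowers the barrier by 0.7 kcal/mol in acetonitrile and lowers it by 0.4 kcal/mol in toluene: the second counts as about the same as in the gas phase.

SMD lowers the barrier by 0.6 kcal/mol in acetonitrile and lowers it by 0.2 kcal/mol in toluene: the second counts as about the same as in the gas phase.

Which of the two continuum models is used, the conductor-like one or SMD, moves the barrier by no more than 0.5 kcal/mol for either solvent.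

Charges are IAO charges.

The labelled atoms are C1, C4 and C9 of the allyl unit together with Si7, and the bonds that change at them are Si7-C1, which forms, Si7-C9, which breaks, C9-C4, which rises to a double bond, and C4-C1, which drops to a single bond.

The labelled atoms bear 0.16 e more charge, whatever its sign, at the transition state than at the reactant end of the path.

Take 100 steps computed alike whose labelled atoms bear over 0.10 e more charge, signs aside, at the transition state: acetonitrile in the conductor-like model lowers the barrier in 62 of them, leaves it about the same in 21 and raises it in 17; this step is among the 62 with the lower barrier; in SMD acetonitrile lowers this step's barrier.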